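Trust nothing that the drawing does not show, so begin with the drawing. On one side stands `COC(=O)C[C:7]#[N+:1][S-:2]`: C7 is triple-bonded to N1, N1 carries a formal positive charge, and S2 at the end of the chain carries a formal negative charge with no other group on it. Next to C7 sits a methylene group, and that methylene carries the ester group. On the other side stands `C[C:8](C)=[N:3]CC#N`: C8 carries two methyl groups and is double-bonded to N3, and N3 carries a methylene group that leads on to the cyano group. The whole step as drawn is `COC(=O)C[C:7]#[N+:1][S-:2].C[C:8](C)=[N:3]CC#N>>COC(=O)C[C:7]1=[N:1][S:2][N:3](CC#N)[C:8]1(C)C`. A ring of five atoms closes here, holding two carbons, two nitrogens and one sulfur. Read round it, the atoms are C7, N1, S2, N3 and C8. Two bonds form, C7-C8 and S2-N3. C8-N3 drops to a single bond, and C7-N1 is drawn triple on the left and double on the right. The ester group and the cyano group are drawn alike on both sides.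

The step drawn here, read from left to right, is a 1,3-dipolar cycloaddition of a nitrile sulfide to an imine. This way round is one of two ways in which these two partners could add; calculation alone does not settle which way such partners take in an experiment.

Every number needs its terms, so those come now. For the energies, what follows is electronic energy at B3LYP-D3(BJ)/def2-SVP in the gas phase, with each barrier counted from the complex of the two partners, wherever nothing else is named. For the bonds, the bond orders are of Wiberg's kind, in the IAO basis and the charges are IAO charges.

How high is the saddle point? The climb comes out as a 23.4 kcal/mol barrier at B3LYP-D3(BJ)/def2-SVP in the gas phase, in electronic energy, above the complex of the two partners, with a 27.3 kcal/mol barrier at ωB97M-V/def2-TZVP//B3LYP-D3(BJ)/def2-SVP in the gas phase, in electronic energy, above the complex of the two partners beside it. Where does it stand on the path? The transition state comes at 40% of the stretch of the path in which the bonds change. How far have the two forming bonds come by then? Early or late is judged here by the bond orders: on average the two forming bonds have come 36% of their way at the transition state (early under 40%, late over 60%), which makes it early; the place on the way, in per cent of the stretch, is a second measure. Along the path the bonds change in one stage.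

The atoms to watch at the transition state are C7 and C8, then S2 and N3. The point at 40% of the stretch of the path in which the bonds change has an electronic energy at B3LYP-D3(BJ)/def2-SVP in the gas phase of 23.4 kcal/mol above the complex of the two partners, with 2.11 Å for C7-C8 (bond order 0.37), 2.52 Å for S2-N3 (0.30).

What stands between C7 and C8, and between S2 and N3, on the far side of the saddle point? The point at 73% of the stretch of the path in which the bonds change has an electronic energy at B3LYP-D3(BJ)/def2-SVP in the gas phase of 7.8 kcal/mol above the complex of the two partners, with 1.65 Å for C7-C8 (bond order 0.86), 2.28 Å for S2-N3 (0.69).

From the point at 73% of that stretch the energy has 23.2 kcal/mol yet to fall to the minimum at the product end of the path. The calculation finds a -15.4 kcal/mol reaction energy at B3LYP-D3(BJ)/def2-SVP in the gas phase, in electronic energy, between the minima at the two ends of the path. With the geometries unchanged, a better level, ωB97M-V/def2-TZVP, gives this step a reaction energy of -26.1 kcal/mol.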